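`N/[N:6]=[C:2](\N)[C:5](=[O:1])[NH:4]O`

The bonds to be made and broken, N4-N6 and N4-C5, are those of the reaction `N/[N:6]=[C:2](\N)[C:5](=[O:1])[NH:4]O>>N[N:6]([C:2](N)=[C:5]=[O:1])[NH:4]O`. A class here gathers steps in which the same bonds change; in this step a nitrogen-nitrogen bond forms, a carbon-nitrogen bond breaks, a carbon-carbon single bond becomes a double bond and a carbon-nitrogen double bond becomes a single bond; its fellow members are steps that start from one molecule, from a public data set, recomputed here. The sorting looks at the changing bonds and at which of them share an atom, at nothing beyond in the molecule; the members hold up to 9 non-hydrogen atoms. Reactant and product are isomers, each neutral and each drawn as an open chain. The reactant is built on C2, which carries an amino group, a double bond to N6 and a single bond to the carbonyl carbon C5. N6 carries an amino group of its own. C5 holds O1 as its carbonyl oxygen and is joined to N4, and N4 bears one hydrogen and a hydroxy group. The step takes N4, with its hydrogen and its hydroxy group, from C5 to N6: N4-C5 breaks and N4-N6 forms in the same step. C5-C2 rises to a double bond and C2-N6 drops to a single bond. At the saddle point N4, N6, C2 and C5 form a ring of four atoms, with O1 outside it. In the product N6 bears three single bonds, to N4, to C2 and to its amino group, while C5 stands between two double bonds, to C2 and to O1, as the central carbon of a ketene unit. Barriers from the minimum at the reactant end of the path, in electronic energy, in the gas phase, on geometries optimised at B3LYP-D3(BJ)/def2-SVP. This step's barrier is 79.9 kcal/mol at B3LYP-D3(BJ)/def2-SVP and 79.3 kcal/mol at ωB97M-V/def2-TZVP: it moves by -0.6 kcal/mol. For that change the class's median is +2.0 kcal/mol over 67 steps computed alike; eight of ten lie between -0.9 kcal/mol and +4.8 kcal/mol; this step lies inside that span. The class's median move, +2.0 kcal/mol, is smaller than the allowance, so it is the allowance that counts; for a next step computed alike expect the barrier at ωB97M-V/def2-TZVP within 2.9 kcal/mol of its barrier at B3LYP-D3(BJ)/def2-SVP plus the class's median: the sum lay that near in eight of ten or more of the steps counted. If nothing is added, this step's barrier at B3LYP-D3(BJ)/def2-SVP is 0.6 kcal/mol off the one at ωB97M-V/def2-TZVP; the sum with the median, 81.9 kcal/mol, is 2.6 kcal/mol off, within the allowance; here the barrier at B3LYP-D3(BJ)/def2-SVP taken as it is lies nearer than the sum. This step belongs to the 67 steps counted.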